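The bonds in question stand in `FC(F)(F)[c:9]1nc[cH:4][n:2][n:5]1.COc1ccc([C:3]#[CH:1])cc1>>COc1ccc(-[c:3]2[cH:4]cn[c:9](C(F)(F)F)[cH:1]2)cc1.[N:2]#[N:5]`: C9-C1 and C4-C3 form, C9-N5 and N2-C4 break. Four atoms of the triazine ring stay in place, namely C9, C4 and the two atoms between them, while the alkyne carbons C1 and C3 take the places of N5 and N2. The trifluoromethyl group stays on C9. N2 and N5 leave as dinitrogen.

What has to be known before anyone can quote a barrier for this change? Which kind of energy is meant, and from which zero does the count start? How many numbers can one saddle point carry?

The step drawn here, read from left to right, is a Diels-Alder reaction of a triazine or pyridazine with an alkyne in which dinitrogen leaves in the same kinetic step. From the saddle point the path followed at this level leads down to the aromatic ring and dinitrogen and passes the bicyclic adduct's geometry without stopping at a minimum.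

A height needs a convention first: what follows is electronic energy at ωB97M-V/def2-TZVP on geometries from B3LYP-D3(BJ)/def2-SVP in the gas phase, with each barrier counted from the separated molecules, wherever nothing else is named. On that footing the saddle point stands at a barrier of 20.0 kcal/mol in electronic energy above the separated molecules at ωB97M-V/def2-TZVP//B3LYP-D3(BJ)/def2-SVP in the gas phase.

What does zero-point energy do to that figure? With it included, the calculation has a barrier of 20.4 kcal/mol in electronic energy with zero-point energy above the separated molecules at ωB97M-V/def2-TZVP//B3LYP-D3(BJ)/def2-SVP in the gas phase. And enthalpy? Enthalpy brings a barrier of 20.0 kcal/mol in enthalpy above the separated molecules at ωB97M-V/def2-TZVP//B3LYP-D3(BJ)/def2-SVP in the gas phase. Which figure belongs to free energy? The harmonic treatment arrives at a barrier of 34.1 kcal/mol in free energy (harmonic, 1 atm) above the separated molecules at ωB97M-V/def2-TZVP//B3LYP-D3(BJ)/def2-SVP in the gas phase. Does the handling of the low modes matter? Treating the low modes after Grimme yields a barrier of 35.0 kcal/mol in free energy (low modes after Grimme, 1 atm) above the separated molecules at ωB97M-V/def2-TZVP//B3LYP-D3(BJ)/def2-SVP in the gas phase.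

One more choice sits inside any free energy. A standard state is the reference at which every species in a free energy is counted, and for dissolved species that reference is a fixed concentration. What becomes of the two free energies with such a reference? The harmonic treatment now yields a barrier of 32.2 kcal/mol in free energy (harmonic, 1 M) above the separated molecules at ωB97M-V/def2-TZVP//B3LYP-D3(BJ)/def2-SVP in the gas phase. The low modes after Grimme now yield a barrier of 33.1 kcal/mol in free energy (low modes after Grimme, 1 M) above the separated molecules at ωB97M-V/def2-TZVP//B3LYP-D3(BJ)/def2-SVP in the gas phase.

Every figure so far starts from the separated molecules. What if the count starts elsewhere? The two partners form a complex, the minimum at the reactant end of the path, and that minimum is a starting point of its own. Counted from this complex, the saddle point stands at a barrier of 27.2 kcal/mol in electronic energy above the complex of the two partners at ωB97M-V/def2-TZVP//B3LYP-D3(BJ)/def2-SVP in the gas phase. For free energy with the low modes after Grimme, the same start gives a barrier of 28.2 kcal/mol in free energy (low modes after Grimme, 1 atm) above the complex of the two partners at ωB97M-V/def2-TZVP//B3LYP-D3(BJ)/def2-SVP in the gas phase.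

How far apart do the two zeros lie? Counted from the complex of the two partners the barrier in electronic energy at B3LYP-D3(BJ)/def2-SVP in the gas phase is 10.1 kcal/mol higher than counted from the separated molecules. The depth of the complex is no sharp number here: in a double-zeta basis close partners borrow each other's basis functions, and that lowers both the complex and the transition state by a few kcal/mol against the separated molecules.

Where does the whole step lead? The path shows a reaction energy that comes to -96.4 kcal/mol in electronic energy between the minima at the two ends of the path at B3LYP-D3(BJ)/def2-SVP in the gas phase. The step has a reaction energy that comes to -100.5 kcal/mol in electronic energy between the minima at the two ends of the path at ωB97M-V/def2-TZVP//B3LYP-D3(BJ)/def2-SVP in the gas phase.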